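Student: How can I put a figure on the barrier of this fragmentation before anything has been calculated for it?

Tutor: Begin with the drawing, and leave the figures alone for a moment. The reactant is `C[CH:8](O)[C:7](C)(N)[NH:3][CH:5](C)C`. Its centre is C7, a carbon that carries a methyl group, an amino group, the nitrogen N3 and the carbon C8. C8 in turn holds a hydroxyl group and a methyl group. On the other side of N3 stands C5, the central carbon of an isopropyl group, and C5 bears the hydrogen H5.

Now look at the products, `C[C:5](C)=[NH+:3][C-:7](C)N` and `C[CH2:8]O`. The second is ethanol, and it contains C8 together with H5. So C8 has left C7 and has taken up the hydrogen that stood on C5. In labels: C7-C8 breaks, C5-H5 breaks, and C8-H5 forms. What stays behind is drawn with a double bond between C5 and N3, a positive formal charge on N3 and a negative one on C7. One molecule has become two.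

To turn this into a figure you look for reactions in which the same bonds change.

What makes these reactions one class: C8-H5 forms, C7-C8 and C5-H5 break, and C7-N3 changes its bond order; one reactant molecule; the RGD1 data set, computed anew at B3LYP-D3(BJ)/def2-SVP. Nothing else is shared by rule. The numbers of the class are counted over 43 of the reactions of this class from the RGD1 data set that we have computed anew, each with a path of our own that joins its two ends.

Before the energies, a word on how they are counted: energies are given in electronic energy at ωB97M-V/def2-TZVP//B3LYP-D3(BJ)/def2-SVP in the gas phase, unless something else is named, and a barrier is counted from the minimum at the reactant end of the path. The anchor you start from is a median barrier of the class of 83.9 kcal/mol in electronic energy above the minimum at the reactant end of the path. A median belongs to the collection and is not the barrier of our molecule. What does the card say for this case in particular? Here the class card's estimate of 84.1 kcal/mol for the barrier in electronic energy above the minimum at the reactant end of the path at ωB97M-V/def2-TZVP//B3LYP-D3(BJ)/def2-SVP in the gas phase, made without this reaction, came out 3.4 kcal/mol too high. How reliable is such an estimate across the collection? The test gives a mean absolute error of 5.2 kcal/mol for the card's own estimate of the barrier in electronic energy (the median of the other members), each member left out in turn, and for 28% of the members the left-out estimate lies within two kcal/mol of the calculated barrier.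

Now to the molecule's own energies. For this reaction the calculation finds a barrier of 80.7 kcal/mol in electronic energy above the minimum at the reactant end of the path at ωB97M-V/def2-TZVP//B3LYP-D3(BJ)/def2-SVP in the gas phase. The two ends of the path are separated by a reaction energy of 55.4 kcal/mol in electronic energy between the minima at the two ends of the path at ωB97M-V/def2-TZVP//B3LYP-D3(BJ)/def2-SVP in the gas phase, which you can set beside a median reaction energy of the class of 50.2 kcal/mol in electronic energy. As for the place of the saddle point on the path, this is a late transition state.

The same procedure works for geometry. How far apart are the reacting atoms at the top? The collection offers a median C7-C8 length of 2.60 Å at the transition states of the class, a 90th-percentile C7-C8 length of 2.70 Å and a median C5-H5 length of 1.36 Å. The optimised saddle point of our reaction has lengths of 1.47 Å for C8-H5 and 2.73 Å for C7-C8 and 1.42 Å for C5-H5 at the transition state. Bond by bond, the card can then be checked. For the bond to the departing carbon, the class card's estimate of 2.60 Å for C7-C8 at the transition state, made without this reaction, came out 0.13 Å too short. For the bond that gives up the hydrogen, the class card's estimate of 1.35 Å for C5-H5 at the transition state, made without this reaction, came out 0.07 Å too short. For the new bond, the class card's estimate of 1.47 Å for C8-H5 at the transition state, made without this reaction, came out exactly right.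

Lengths alone leave open which change has come furthest, and for that you need bond orders; the bond orders are of Wiberg's kind, in the IAO basis, at B3LYP-D3(BJ)/def2-SVP. By that measure, at the transition state, C7-C8 is further along than C8-H5, and at the transition state, C5-H5 is less advanced than C7-C8.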